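`C=[C:9](c1sc2ccccc2c1C)[CH:3]1[CH2:2][CH2:6][N:4]([C:8](Nc2cccnc2)=[O:5])[CH2:1][CH2:7]1`

A piperidine ring sits in the middle of this molecule, with a benzothiophene at its C3 end and a pyridine at its N4 end. C3 bonds to the alkene carbon C9, which carries the methyl-bearing benzothiophene, while N4 bonds to the urea carbon C8, whose other nitrogen bonds to the pyridine.

`C=[C:9](c1sc2ccccc2c1C)[CH:3]1[CH2:2][CH2:6][N:4]([C:8](Nc2cccnc2)=[O:5])[CH2:1][CH2:7]1`

You asked how tall the barrier is when this ring moves. Read the moving atoms around the ring itself: C7-C1-N4-C6-C2-C3, with both arms riding along. The motion is a piperidine ring moving out of its chair. The chair is the one in which C9 on C3 is equatorial. The neural network potential OrbMol v2 yielded the coordinates and energies.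

The forecaster began at N4, reasoning that conjugation with C8 and O5 held that nitrogen nearly planar, which removed some torsional strain but pressed the carbonyl substituents against the methylenes C1 and C6. Leaving the chair, it judged, meant crossing an envelope-like region with several torsions eclipsed at once while N4 stayed planar. It took the ordinary carbocyclic chair-to-twist barrier as its reference and trimmed that a little for the planar nitrogen. The alkenyl benzothiophene group on C3 was expected to stay pseudo-equatorial in a twist-boat and to add only a small penalty. The urea and pyridine arm, at the far end of the ring, seemed too remote to interact directly. The forecaster therefore settled on a barrier a little below the reference, with the twist-boat lying well above the chair.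

Now the calculation. From the chair the ring goes over to a boat-like form. The potential was built to copy ωB97M-V/def2-TZVPD. Follow the ring along the path. The ring's puckering amplitude goes from 0.56 Å in the chair to 0.61 Å at the top of the barrier and to 0.74 Å in the boat-like form. The sum of the three bond angles at N4 is about 355° in the chair, 360° at the top of the barrier and about 360° in the boat-like form, and the departure from flat about N4-C8 is about 5° at the top of the barrier. Counting starts at the starting form, with gas-phase electronic energy. Your answer is a 5.7 kcal/mol barrier. The path was followed from a single initial conformer. For the barrier the guess was 9.8 kcal/mol, 4.1 kcal/mol too high. The boat-like form sits behind a return barrier of 2.7 kcal/mol. Counted from the start, the final form is 3.0 kcal/mol higher. The guess for end minus start, 4.9 kcal/mol, lay 1.9 kcal/mol too high. This is the first leg of a ring inversion; the way on to the other chair was not computed.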